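`Cc1ccc([C:2]2=[C:4](Cl)[C@H:5]3CC[C@@H:7]2[C:8]3=[O:3])cc1`

Which bonds change in the step drawn here, and which groups stand at the reacting atoms? Chlorine on C4 and a para-methylphenyl group on C2 stand next to the reacting bridgehead carbons C5 and C7 in `Cc1ccc([C:2]2=[C:4](Cl)[C@H:5]3CC[C@@H:7]2[C:8]3=[O:3])cc1>>Cc1ccc([C:2]2=[CH:7]CC[CH:5]=[C:4]2Cl)cc1.[C-:8]#[O+:3]`. The step drawn here, read from left to right, is a cheletropic loss of carbon monoxide from a cyclic ketone to a diene. The left side is one molecule, a bicyclic ketone with seven ring carbons: a six-membered ring whose two opposite positions are spanned by a one-carbon carbonyl bridge. C2 and C4 are joined by the ring double bond. C5 is bonded to C4 and C7 to C2, and each of these bridgeheads carries one hydrogen and one methylene carbon of the two-carbon link between them. C8, the carbonyl carbon, is bonded to C5, C7 and O3 and carries no hydrogen. The right side is two molecules. One is carbon monoxide, drawn with a triple bond C8-O3, a formal negative charge on C8 and a formal positive charge on O3. The other is a six-membered carbocycle with two ring double bonds, the diene. C5-C8 and C7-C8 break. No pair of atoms unbonded on the left is bonded on the right. C5-C4 rises to a double bond, C2-C7 rises to a double bond, and C4-C2 drops to a single bond. C7 and C5 are the outer carbons of the diene, each with one hydrogen and one methylene neighbour, and C2 and C4 are its inner carbons. C5 and C7 are drawn as stereocentres in the ketone. Reaction energies are differences between the separate, relaxed molecules of the two sides; the comparison is of electronic energies in the gas phase; both levels are run on one set of geometries, from B3LYP-D3(BJ)/def2-SVP. At B3LYP/def2-SVP this step's reaction energy is 9.8 kcal/mol; at B3LYP-D3(BJ)/def2-SVP it is 14.1 kcal/mol; the shift is +4.3 kcal/mol. For this class (454 counted steps), the median shift is +3.7 kcal/mol and eight of ten fall between +2.7 kcal/mol and +4.2 kcal/mol; this step, one of those counted, lies over that span. On a further step of the class, the reaction energy at B3LYP-D3(BJ)/def2-SVP is estimated as the one at B3LYP/def2-SVP plus 3.7 kcal/mol; the margin is 1.0 kcal/mol, as far as that span reaches from the median; what the margin covers is the shift's spread among the counted steps, not the error of either level. This step by the rule: 9.8 kcal/mol plus 3.7 kcal/mol comes to 13.5 kcal/mol, against 14.1 kcal/mol at B3LYP-D3(BJ)/def2-SVP; the difference, 0.6 kcal/mol, is inside the margin; since the margin is the span's longer side, a step beyond the end nearer the median can still lie inside it. With the geometries unchanged, a better level, ωB97M-V/def2-TZVP, gives this step a reaction energy of +9.6 kcal/mol.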